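The question is how high the barrier of the step `CC[N-:9]/[N+:7](C)=[N:1]/C.N#CC[C:3]#[CH:6]>>CC[N:9]1[N:7](C)[N:1](C)[CH:6]=[C:3]1CC#N` stands, and what its transition state looks like. The forecaster could see the two structures, the bonds that change, and the level and medium of the calculation, and it could see no number from that calculation. The step drawn here, read from left to right, is a 1,3-dipolar cycloaddition of an azimine to an alkyne. Partner A is `CC[N-:9]/[N+:7](C)=[N:1]/C`, which bears N1, N7 and N9, and partner B is `[CH:6]#[C:3]CC#N`, which bears C3 and C6.

Partner A is a chain of three nitrogens: N9 bears an ethyl group and a formal negative charge, the central N7 bears a methyl group and a formal positive charge, and N1 bears a methyl group and is drawn double-bonded to N7. Partner B is a terminal alkyne: C6 bears only hydrogen, and C3 bears a cyanomethyl group. Two bonds form, N1-C6 and N9-C3, and they close a ring of five atoms in the product, made up of N9, N7, N1, C6 and C3. In that ring N1-N7 drops to a single bond, and C6 and C3 stay joined by a double bond in place of the triple bond.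

The forecaster reasoned that N9 would be the more nucleophilic end of the dipole because of its formal negative charge, but this is probably mistaken, since resonance shares that charge about equally between N9 and N1. It thought that the cyanomethyl group would make C3 the more electrophilic carbon of the alkyne. The forecaster concluded that N9-C3 would be the shorter and more advanced bond, and that N1-C6 would lag behind it. The forecaster expected the gap between them to stay moderate, since the alkyne should not be strongly polarized. For the barrier, the forecaster reasoned that a dipole with charged ends would be quite reactive, and that the alkyne would be only mildly activated. It also expected a cost that should not be negligible, because the alkyne would have to bend and the dipole would have to distort. The forecaster judged from the expected lengths that the transition state would be central.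

Now the calculation, beginning with the geometry. The optimised saddle point has a single imaginary frequency of 418i cm-1. For the bond from N1 it has an N1-C6 distance of 2.10 Å at the transition state; the forecast of 2.38 Å for N1-C6 was 0.28 Å too long. At the other end of the alkyne stands an N9-C3 distance of 2.17 Å; the forecast of 2.15 Å for N9-C3 was 0.02 Å too short, which counts as a hit. N1-C6 at the transition state, 2.10 Å, is shorter than N9-C3, 2.17 Å. The forecast that N9-C3 would be the shorter bond does not hold. In the motion across the saddle point, of the stretching of the two forming bonds in the imaginary mode, N1-C6 makes up 46%, and of the stretching of the two forming bonds in the imaginary mode, N9-C3 makes up 54%.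

Energies come next, and unless something else is named, barriers are counted from the separated molecules and given in electronic energy, in the gas phase, at PBE0-D3(BJ)/def2-TZVP//B3LYP-D3(BJ)/def2-SVP. Over the whole step the calculation finds a reaction energy of -58.0 kcal/mol at PBE0-D3(BJ)/def2-TZVP//B3LYP-D3(BJ)/def2-SVP in the gas phase, in electronic energy, between the separate, relaxed molecules of the two sides. Both partners must deform to reach the saddle point, and the electronic distortion energy of partner A at B3LYP-D3(BJ)/def2-SVP in the gas phase, 17.9 kcal/mol, is larger than that of partner B, 11.5 kcal/mol. Against that cost stands the attraction between the deformed partners: the 17.9 kcal/mol of electronic energy to distort partner A, the 11.5 kcal/mol of electronic energy to distort partner B and the electronic interaction energy of -18.7 kcal/mol between them add up to the barrier of 10.7 kcal/mol in electronic energy above the separated molecules at B3LYP-D3(BJ)/def2-SVP in the gas phase. The height asked for in the question is a barrier of 13.2 kcal/mol at PBE0-D3(BJ)/def2-TZVP//B3LYP-D3(BJ)/def2-SVP in the gas phase, in electronic energy, above the separated molecules. The blind forecast of 13.0 kcal/mol for the barrier in electronic energy above the separated molecules at PBE0-D3(BJ)/def2-TZVP//B3LYP-D3(BJ)/def2-SVP in the gas phase was 0.2 kcal/mol too low, which counts as a hit.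

There remains the look of the transition state, and the bond orders are of Wiberg's kind, in the IAO basis and the charges are IAO charges, at B3LYP-D3(BJ)/def2-SVP. The two new bonds stand at a bond order of 0.37 for N1-C6 at the transition state and a bond order of 0.33 for N9-C3. The bonds already present in the partners stand at a bond order of 1.29 for N1-N7, a bond order of 1.31 for N9-N7 and a bond order of 2.47 for C6-C3. Between the partners, partner A has given up 0.11 e of charge at the transition state, and partner B has taken up 0.11 e of charge at the transition state. Along the path the bonds change in one stage, and along the path N9-C3 and N1-C6 change together. The pair of new bonds shows a synchronicity of 0.99 at the transition state, and at the transition state, N1-C6 and N9-C3 are about equally far along. As for their progress, the two forming bonds have made 33% of their change in bond order on average at the transition state. The blind forecast that the transition state would be central does not hold: the transition state is early.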